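`O=c1o[cH:7][cH:8][cH:2][c:4]1Cl.[CH:6]#[CH:3]>>O=C1O[C@@H:7]2[CH:8]=[CH:2][C@@:4]1(Cl)[CH:6]=[CH:3]2`

`O=c1o[cH:7][cH:8][cH:2][c:4]1Cl.C1CC1[C:6]#[CH:3]>>O=C1O[C@H:7]2[CH:8]=[CH:2][C@:4]1(Cl)[C:6](C1CC1)=[CH:3]2`

The two reactions drawn here belong to one class: read from left to right, each is a Diels-Alder reaction of a 2-pyrone with an alkyne.

Both reactions start from the same pyrone, a six-membered unsaturated lactone whose ring runs from the ring oxygen through C7, C8, C2 and C4 to the carbonyl carbon. C7 is bonded to the ring oxygen; C4 carries a chlorine atom and is bonded to the carbonyl carbon. The partner in the hydrogen member is ethyne, and the partner in the cyclopropyl member is ethynylcyclopropane; each has the triple bond C6-C3. In both members two bonds form, C4-C6 and C7-C3, and no bond breaks as drawn. Within the pyrone ring, C8-C7 and C4-C2 each drop to a single bond, and C2-C8 rises to a double bond. C6-C3 is a double bond in the product. The one group that is changed sits on C6, an atom that gains a bond: C6 carries hydrogen in the hydrogen member and a cyclopropyl group in the cyclopropyl member. C3 carries hydrogen in each. Each product is a bicyclic lactone with C7 and C4 as bridgeheads, joined by three two-atom bridges: the ring oxygen with the carbonyl carbon, C8 with C2, and C3 with C6. The chlorine atom remains on C4.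

The geometries come from the gas phase for both media; the barriers are given in electronic energy, all of them at B3LYP-D3(BJ)/def2-SVP; which barrier is the lower is said only for gaps over 1.0 kcal/mol; for either member a barrier is the height above the separated molecules. The barriers in the gas phase are 17.9 kcal/mol for the hydrogen member and 14.5 kcal/mol for the cyclopropyl member; between the two lies a gap of 3.4 kcal/mol, the cyclopropyl member being the lower. In a conductor-like polarizable continuum model of toluene, the hydrogen member has a barrier of 18.6 kcal/mol and the cyclopropyl member one of 15.3 kcal/mol; the gap is 3.3 kcal/mol, and the lower barrier is the cyclopropyl member's. From the gas phase to the conductor-like model of toluene the hydrogen member's barrier moves by +0.7 kcal/mol and the cyclopropyl member's by +0.8 kcal/mol; the cyclopropyl member's barrier less the hydrogen member's makes a gap of -3.4 kcal/mol before the change and of -3.3 kcal/mol after, a move of 0.1 kcal/mol. For the 533 pairs counted in this class, which 315 reactions make up, the same change of medium moves a barrier by 0.7 kcal/mol in the median and a pair's gap by 0.2 kcal/mol, sizes without sign; eight of ten gaps move by 0.5 kcal/mol or less; 344 of the pairs have a gap that is called in the gas phase: in the conductor-like model of toluene the order is kept in 320 of these, turned round in none and too close to call in 24; this pair is one of those counted. When a further pair of the class is taken up, what the gap is in the gas phase serves as the estimate in the conductor-like model of toluene, and eight of ten stay within 0.5 kcal/mol of that; the barriers themselves move at least twice as far: 0.7 kcal/mol in the median against 0.2 kcal/mol; how true the continuum model is lies outside these numbers. Worked on this pair: a move of 0.1 kcal/mol, within the allowance of 0.5 kcal/mol; the pair's order holds: the cyclopropyl member has the lower barrier in the gas phase and in the conductor-like model of toluene.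

How often such an estimate holds was counted on some computed cases of the class; for further cases it may hold less often.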